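Which bonds have to be made and which broken in `CC(=O)[N-:4][N+:9](C)=[CH2:7].CO[C:1](C)=[CH2:5]>>CO[C@:1]1(C)[N:4](C(C)=O)[N:9](C)[CH2:7][CH2:5]1`?

As drawn, from left to right, this step is a 1,3-dipolar cycloaddition of an azomethine imine to an alkene.

Two bonds form, C7-C5 and N4-C1, and the drawing breaks none outright. C7-N9 drops to a single bond, and C5-C1 drops to a single bond.

What does each molecule bring to these bonds? In the azomethine imine `[CH2:7]=[N+:9](C)[N-:4]C(C)=O`, N9 bears the positive formal charge, a methyl group and the double bond to the methylene carbon C7. N4, bonded to N9, bears the negative formal charge and an acetyl group. The alkene `[CH2:5]=[C:1](C)OC` has a methylene end, C5, and its other carbon, C1, bears a methoxy group and a methyl group.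

What stands at the reacting atoms in the product? The product `CO[C@@:1]1(C)[CH2:5][CH2:7][N:9](C)[N:4]1C(C)=O` holds a five-membered ring of C1, N4, N9, C7 and C5, in that sequence. N4 and N9 are neutral as drawn. C1 is a stereocentre, drawn in one configuration, with the methoxy oxygen, the methyl carbon, N4 and C5 as its four neighbours.

A barrier is counted from the separated molecules; the structures are the gas-phase ones throughout, and a solvent model is laid on them in single-point calculations; the barriers told here are electronic energies, all at B3LYP-D3(BJ)/def2-SVP. The path computed for this step runs through the endo saddle point. Endo and exo go by the alkene's methyl group here, and not by its ether group.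

This step has a barrier of 5.9 kcal/mol in the gas phase and one of 6.6 kcal/mol in a conductor-like polarizable continuum model of toluene, a shift of +0.7 kcal/mol with the change of medium.

Looking at all 222 counted steps of this class, eight of ten shifts lie from +0.8 kcal/mol to +2.6 kcal/mol, around a median of +1.6 kcal/mol; this step is one of the counted; it lies below that span.

Where a further step of this class comes in, the estimate of the barrier in the conductor-like model of toluene is the value in the gas phase plus 1.6 kcal/mol; that estimate has a margin of 1.0 kcal/mol, the farthest that the span runs from its median; the margin is on the shift alone, not on how true the continuum model is; at 1.0 kcal/mol the margin is over half of the median's 1.6 kcal/mol: the rule says which way the barrier shifts rather than how far.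

On the present step 5.9 kcal/mol plus 1.6 kcal/mol comes out at 7.5 kcal/mol; in the conductor-like model of toluene the calculation finds 6.6 kcal/mol, a distance of 0.9 kcal/mol, inside the margin; without the 1.6 kcal/mol of the rule the gap is 0.7 kcal/mol, the smaller of the two: here the 1.6 kcal/mol takes the estimate further off; the margin goes by the span's longer side, so a step past the end that lies nearer the median may still be inside it.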